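I start with what is drawn. `CO[CH:6]=[CH2:5].C[CH:1]1C[C:8]1(C)[NH2:9]>>[H]/[N:9]=[C:8](\C)C[CH:1](C)[CH:6](OC)[CH3:5]` In the alkene, C6 carries the methoxy group and C5 is the bare methylene end. The other partner is a three-membered ring. C8 carries a methyl group and the amino group, whose nitrogen is N9. C1, its neighbour in the ring, carries a methyl group. H9 sits on N9.

Now I compare the two sides. C8-C1 breaks, so the three-membered ring opens. N9-H9 breaks. C1-C6 forms and H9-C5 forms, so H9 ends up on C5. C8-N9 rises to a double bond, and C6-C5 drops to a single bond. At the saddle point the reacting atoms form a ring of six atoms: N9, H9, C5, C6, C1 and C8.

The saddle point and the minima on both sides were optimised at B3LYP-D3(BJ)/def2-SVP. Every other level is a single point on those geometries. How high is this barrier at the level of the geometries? What do the other levels give for the same saddle point? Which way does each shift go, and by how much?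

I need a convention before any energy: energies are given in electronic energy at B3LYP-D3(BJ)/def2-SVP in the gas phase, unless something else is named, and a barrier is counted from the separated molecules. I begin with the level of the geometries, where the calculation finds a barrier of 48.9 kcal/mol in electronic energy above the separated molecules at B3LYP-D3(BJ)/def2-SVP in the gas phase. Next I take the same basis set with the dispersion term left out, and on those geometries there is a barrier of 58.5 kcal/mol in electronic energy above the separated molecules at B3LYP/def2-SVP//B3LYP-D3(BJ)/def2-SVP in the gas phase. The last level on my list gives a barrier of 60.4 kcal/mol in electronic energy above the separated molecules at ωB97M-V/def2-TZVP//B3LYP-D3(BJ)/def2-SVP in the gas phase.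

Now the shifts, in the same order. At B3LYP-D3(BJ)/def2-SVP, in electronic energy, the D3(BJ) dispersion term lowers the barrier, counted from the separated molecules, by 9.7 kcal/mol. One shift remains. In electronic energy in the gas phase, the change from B3LYP-D3(BJ)/def2-SVP to ωB97M-V/def2-TZVP//B3LYP-D3(BJ)/def2-SVP raises the barrier, counted from the separated molecules, by 11.5 kcal/mol.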